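How far apart do two calculations put the barrier of this step, and what do I allow for on the next step of its kind?

Let us begin with the groups drawn on and next to the reacting atoms: `CS[C:6](=[S:4])[O:3][CH2:9][CH2:5]c1ccco1>>CS[C:6]([SH:4])=[O:3].c1coc([CH:5]=[CH2:9])c1`. The step drawn here, read from left to right, is a Chugaev elimination.

The reactant is one molecule, and its centre is C6. This carbon carries three groups: a methylthio group, the doubly bonded sulfur S4 and the singly bonded oxygen O3. From O3 a chain of two carbons runs outward. C9 is a methylene carbon bonded to O3 and to C5. C5 is a methylene carbon as well: it bears H5, one further hydrogen and a furan ring. That ring has five atoms and is joined to C5 through the ring carbon next to the ring oxygen. None of its atoms carries a label, and it stands unchanged on both sides of the arrow. The sulfur of the methylthio group carries no label either.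

Now read across the arrow. H5 moves from C5 to S4: the C5-H5 bond breaks and the S4-H5 bond forms. The C9-O3 bond breaks too, and this parts the molecule into two. At the saddle point the reacting atoms H5, S4, C6, O3, C9 and C5 form a ring of six atoms. In the hydrocarbon-side product, C5-C9 rises to a double bond, and the furan ring now bears a vinyl group. In the other product, O3-C6 rises to a double bond and C6-S4 drops to a single bond, leaving C6 with a carbonyl oxygen, the methylthio group and a thiol sulfur that holds H5.

Both barriers are electronic energies in the gas phase, counted from the reactant at its lowest located minimum, on geometries from B3LYP-D3(BJ)/def2-SVP. 39.8 kcal/mol at B3LYP-D3(BJ)/def2-SVP, 45.9 kcal/mol at ωB97M-V/def2-TZVP: this step's barrier moves by +6.1 kcal/mol between the two. That move has a median of +6.1 kcal/mol in its class (94 steps computed alike) and runs from +5.3 kcal/mol to +7.6 kcal/mol in eight of ten: this step lies inside that span. The barrier at B3LYP-D3(BJ)/def2-SVP with the class's median added came within 1.5 kcal/mol of the barrier at ωB97M-V/def2-TZVP in eight of ten or more of these steps: allow for as much on a next step of the class. On this step itself 39.8 kcal/mol with the median added gives 45.9 kcal/mol, 0.0 kcal/mol from the 45.9 kcal/mol at ωB97M-V/def2-TZVP: within that allowance; with nothing added the two barriers lie 6.1 kcal/mol apart; this step is one of the 94 steps counted.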